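Here is what we have on the board today: `O=[C:6]1[CH:4]=[CH:3][C@H:2]1C1CCCC1>>O=[C:6]=[CH:4]/[CH:3]=[CH:2]/C1CCCC1`. The ring on the left has four atoms. C6 carries the carbonyl oxygen, and C2, its neighbour in the ring, carries one hydrogen and the cyclopentyl group. C3 and C4 are the two carbons of the ring double bond, each with one hydrogen. On the right the ring is gone: C6-C2 breaks, C6-C4 rises to a double bond, C3-C2 rises to a double bond, and C4-C3 drops to a single bond. The step drawn here, read from left to right, is an electrocyclic ring opening of a cyclobutenone to a vinylketene.

Now let us ask what we mean when we talk about the barrier of this step. How high is the saddle point? Does that height change when we change the kind of energy we count? And where does the path end, relative to where it starts?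

Before any number goes on the board, we need a convention: read every energy as electronic energy at ωB97M-V/def2-TZVP on geometries from B3LYP-D3(BJ)/def2-SVP in the gas phase unless the sentence names something else, and every barrier as measured from the reactant at its lowest located minimum. On that footing the step has a barrier above the reactant at its lowest located minimum, in electronic energy at ωB97M-V/def2-TZVP//B3LYP-D3(BJ)/def2-SVP in the gas phase that comes to 27.9 kcal/mol.

That is the bare electronic energy, the start of our list. From here we go through the kinds of energy one at a time, with the same saddle point and the same reactant. Vibrations enter next, at their zero point. With them the step shows a barrier above the reactant at its lowest located minimum, in electronic energy with zero-point energy at ωB97M-V/def2-TZVP//B3LYP-D3(BJ)/def2-SVP in the gas phase that comes to 25.8 kcal/mol. As a shift on its own, going from electronic energy to electronic energy with zero-point energy at B3LYP-D3(BJ)/def2-SVP in the gas phase lowers the barrier, counted from the reactant at its lowest located minimum, by 2.1 kcal/mol.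

Thermal terms come in with the enthalpy, and the board now carries a barrier above the reactant at its lowest located minimum, in enthalpy at ωB97M-V/def2-TZVP//B3LYP-D3(BJ)/def2-SVP in the gas phase that comes to 26.1 kcal/mol. Written as a shift, going from electronic energy to enthalpy at B3LYP-D3(BJ)/def2-SVP in the gas phase lowers the barrier, counted from the reactant at its lowest located minimum, by 1.8 kcal/mol.

Free energy is the next line, and we begin with the harmonic treatment. Here we write a barrier above the reactant at its lowest located minimum, in free energy (harmonic, 1 atm) at ωB97M-V/def2-TZVP//B3LYP-D3(BJ)/def2-SVP in the gas phase that comes to 23.7 kcal/mol. The low modes get their own treatment next, and the line becomes a barrier above the reactant at its lowest located minimum, in free energy (low modes after Grimme, 1 atm) at ωB97M-V/def2-TZVP//B3LYP-D3(BJ)/def2-SVP in the gas phase that comes to 24.7 kcal/mol. Put as a shift, going from electronic energy to free energy (low modes after Grimme, 1 atm) at B3LYP-D3(BJ)/def2-SVP in the gas phase lowers the barrier, counted from the reactant at its lowest located minimum, by 3.2 kcal/mol.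

That leaves the standard state, which for the free energy of a dissolved species is the reference concentration at which each species is counted. On that scale the harmonic line carries a barrier above the reactant at its lowest located minimum, in free energy (harmonic, 1 M) at ωB97M-V/def2-TZVP//B3LYP-D3(BJ)/def2-SVP in the gas phase that comes to 23.7 kcal/mol. The line with treated low modes carries a barrier above the reactant at its lowest located minimum, in free energy (low modes after Grimme, 1 M) at ωB97M-V/def2-TZVP//B3LYP-D3(BJ)/def2-SVP in the gas phase that comes to 24.7 kcal/mol.

Now to where the step leads. The step has a reaction energy between the minima at the two ends of the path, in electronic energy at ωB97M-V/def2-TZVP//B3LYP-D3(BJ)/def2-SVP in the gas phase that comes to -2.0 kcal/mol. The step also shows a reaction energy between the minima at the two ends of the path, in electronic energy at B3LYP-D3(BJ)/def2-SVP in the gas phase that comes to -4.7 kcal/mol.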